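Good morning, everyone; come with me to the reactant end of the path and take the two partners as they are drawn. Here is the whole step, with labels on the reacting atoms: `C/[C:3](C1CCCC1)=[S+:4]\[O-:5].CC(=O)[C:7]#[CH:9]>>CC(=O)[C:7]1=[CH:9][C@@:3](C)(C2CCCC2)[S:4][O:5]1`. The step drawn here, read from left to right, is a 1,3-dipolar cycloaddition of a sulfine (a thiocarbonyl oxide) to an alkyne.

Start with the left partner, `C/[C:3](=[S+:4]\[O-:5])C1CCCC1`. C3 carries a methyl group and a cyclopentyl ring, and it is double-bonded to S4. S4 bears a formal positive charge, and O5, bonded to S4, bears a formal negative charge. So you have three atoms in a row, C3, S4 and O5, and the two outer ones are where the new bonds go.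

Now the right partner, `[CH:9]#[C:7]C(C)=O`. Here C7 and C9 are joined by a triple bond. C7 carries the acetyl group, and C9 carries a hydrogen.

Which bonds have to change? Compare the two sides of the arrow. Two bonds form, C3-C9 and O5-C7. C3-S4 drops to a single bond. C9-C7 is drawn as a triple bond on the left and as a double bond on the right. In the product, `CC(=O)[C:7]1=[CH:9][C@@:3](C)(C2CCCC2)[S:4][O:5]1`, the atoms C3, S4, O5, C7 and C9 make up a five-membered ring. The acetyl group stays on C7, and C3 now bears the methyl group, the cyclopentyl ring, S4 and C9.

So there are three things to ask. How high is the barrier? Where along the path does the transition state lie? And do C3-C9 and O5-C7 change together, or one after the other?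

A word on the numbers. Unless something else is named, an energy here is an electronic energy at B3LYP-D3(BJ)/def2-SVP in the gas phase, and a barrier is counted from the complex of the two partners. For the bonds, the charges are IAO charges and the bond orders are of Wiberg's kind, in the IAO basis.

Now walk along the path. Keep your eye on the two gaps, from C3 to C9 and from O5 to C7, and on the energy beside them. 25% into the stretch of the path in which the bonds change, the electronic energy at B3LYP-D3(BJ)/def2-SVP in the gas phase stands at 14.7 kcal/mol above the complex of the two partners; C3-C9 is 2.21 Å long (bond order 0.27), O5-C7 is 2.46 Å long (0.14).

How high does the path go, then? The summit of the climb carries a barrier of 15.5 kcal/mol in electronic energy above the complex of the two partners at B3LYP-D3(BJ)/def2-SVP in the gas phase. Beside it stands a barrier of 23.7 kcal/mol in electronic energy above the complex of the two partners at ωB97M-V/def2-TZVP//B3LYP-D3(BJ)/def2-SVP in the gas phase.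

And where on the path is that summit? The transition state lies at 33% of the stretch of the path in which the bonds change, and judged by how far the bond changes have come, the transition state is early.

Which of the two new bonds has come further there? C3-C9 is further along than O5-C7 at the transition state. And over the whole stretch, what is the order? Along the path O5-C7 lags behind C3-C9. Each bond has its own place on the path: C3-C9 reaches half of its change at 38% of the stretch of the path in which the bonds change, and O5-C7 reaches half of its change at 63% of that stretch.

Now move on along the stretch, to where you can read the two gaps once more. 99% into the stretch of the path in which the bonds change, the electronic energy at B3LYP-D3(BJ)/def2-SVP in the gas phase stands at 37.2 kcal/mol below the complex of the two partners; C3-C9 is 1.56 Å long (bond order 0.97), O5-C7 is 1.42 Å long (0.98). The point at 99% of that stretch is not the path's end: its energy stands 22.2 kcal/mol above the minimum at the product end of the path. The calculation gives a reaction energy in electronic energy between the minima at the two ends of the path at B3LYP-D3(BJ)/def2-SVP in the gas phase that comes to -59.4 kcal/mol. Oxidised sulfur needs a larger basis than def2-SVP. B3LYP-D3(BJ)/def2-SVP puts this step's reaction energy too low: on the same geometries ωB97M-V/def2-TZVP gives -50.1 kcal/mol.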